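The case begins with the lactone ring of `COC(=O)[c:5]1c(=O)o[cH:3][cH:4][cH:9]1`. C5 carries the methyl ester group and is bonded to the lactone carbonyl carbon, while C3 carries a hydrogen and is bonded to the ring oxygen. C4 and C9 link these two positions on the other side of the ring. In `C[Se][CH:2]=[CH2:7]`, C2 carries the selenium atom with its methyl group, and C7 is the terminal methylene carbon. The step as drawn is `COC(=O)[c:5]1c(=O)o[cH:3][cH:4][cH:9]1.C[Se][CH:2]=[CH2:7]>>COC(=O)[C@:5]12C(=O)O[C@H:3]([CH:4]=[CH:9]1)[CH2:7][C@@H:2]2[Se]C`.

As drawn, from left to right, this step is a Diels-Alder reaction of a 2-pyrone with an alkene.

The drawing requires two new bonds, C5-C2 and C3-C7. C9-C4 rises to a double bond. C5-C9, C4-C3 and C2-C7 each drop to a single bond.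

The forecaster reasoned that the lactone carbonyl and the ester would make the ring electron-poor, and that selenium would make C7 the nucleophilic end of the alkene. The forecaster judged C3 the most electron-deficient end of the diene. C3-C7 should therefore change ahead of C5-C2 along the path. The forecaster expected a single transition state with no intermediate, since the second bond would already be partly formed. That transition state should lie roughly midway between the complex and the product. The forecaster reasoned that the pyrone would be reactive and that the match of the two partners would lower the barrier further.

The computed path can now be followed from the reactant end, and two conventions apply to it. Unless something else is named, an energy here is an electronic energy at B3LYP-D3(BJ)/def2-SVP in the gas phase, and a barrier is counted from the complex of the two partners. Bond orders are Wiberg bond orders in the IAO basis.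

The atoms to watch are C3 and C7, with C5 and C2 beside them. 3% into the stretch of the path in which the bonds change, the electronic energy at B3LYP-D3(BJ)/def2-SVP in the gas phase stands at 10.0 kcal/mol above the complex of the two partners; C5-C2 is 2.85 Å long (bond order 0.03), C3-C7 is 2.52 Å long (0.08).

Where does the transition state lie? The transition state comes at 39% of the stretch of the path in which the bonds change. As for its position, the blind forecast that the transition state would be central does not hold: the two forming bonds have made 38% of their change in bond order at the transition state, on average: by that measure (under 40% early, over 60% late) it is early; where it lies on the way, in per cent of the stretch, is another measure.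

For this transition state the calculation gives a 26.2 kcal/mol barrier in electronic energy above the complex of the two partners at ωB97M-V/def2-TZVP//B3LYP-D3(BJ)/def2-SVP in the gas phase. The climb along the path itself comes out as a 22.7 kcal/mol barrier in electronic energy above the complex of the two partners at B3LYP-D3(BJ)/def2-SVP in the gas phase. The blind forecast of 17.0 kcal/mol for the barrier in electronic energy above the complex of the two partners at B3LYP-D3(BJ)/def2-SVP in the gas phase was 5.7 kcal/mol too low.

Do C3-C7 and C5-C2 change together or one after the other? C3-C7 is half changed at 38% of the stretch of the path in which the bonds change; C5-C2 is half changed at 65% of that stretch. At the transition state, C3-C7 is further along than C5-C2. Concerning the sequence, the blind forecast that C3-C7 would change before C5-C2 along the path holds: along the path C3-C7 changes before C5-C2. The forecast that the path would run in one stage holds: the path runs in one stage.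

Look again at C5-C2 and C3-C7: 97% into the stretch of the path in which the bonds change, the electronic energy at B3LYP-D3(BJ)/def2-SVP in the gas phase stands at 3.9 kcal/mol below the complex of the two partners; C5-C2 is 1.78 Å long (bond order 0.83), C3-C7 is 1.55 Å long (0.97).

The point at 97% of that stretch is not the path's end: its energy stands 12.2 kcal/mol above the minimum at the product end of the path. The calculation closes with a -16.1 kcal/mol reaction energy in electronic energy between the minima at the two ends of the path at B3LYP-D3(BJ)/def2-SVP in the gas phase. B3LYP-D3(BJ)/def2-SVP puts this step's reaction energy too high: on the same geometries ωB97M-V/def2-TZVP gives -23.3 kcal/mol.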